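`O=[N+]([O-])c1cccc([N:5]=[N+:6]=[N-:7])c1.C[C:2]#[CH:8]>>C[c:2]1[n:5](-c2cccc([N+](=O)[O-])c2)[n:6][n:7][cH:8]1`

`Fc1ccc([N:5]=[N+:6]=[N-:7])cc1.C[C:2]#[CH:8]>>C[c:2]1[n:5](-c2ccc(F)cc2)[n:6][n:7][cH:8]1`

As drawn, from left to right, either reaction is a 1,3-dipolar cycloaddition of an azide to an alkyne.

Propyne is the same partner in the 3-nitrophenyl member and in the 4-fluorophenyl member: a chain of three carbon atoms in which C2 carries the methyl group and is triple-bonded to C8, the terminal carbon with its hydrogen. The azide unit is also common to both: a chain of three nitrogen atoms, N5, N6 and N7, drawn with a positive formal charge on N6 and a negative one on N7. N5 is bonded to an aryl ring, and N7 is the terminal atom. In both reactions two new bonds form, N5-C2 and N7-C8, and these join the two ends of the azide unit to the two carbons of the alkyne. No bond breaks as drawn: N5-N6, N6-N7 and C2-C8 remain as bonds of the new ring. The one group that is changed is the aryl group on N5, an atom that gains a bond, so the change stands directly on a reacting atom. In the 3-nitrophenyl member this ring carries a nitro group meta to the carbon bonded to N5; in the 4-fluorophenyl member it carries a fluorine atom para to that carbon. Each product is a five-membered ring of three nitrogen atoms and two carbon atoms. There the aryl group on N5 and the methyl group on C2 stand on neighbouring ring atoms, and C8 carries its hydrogen.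

The energies at both levels rest on the geometries optimised at B3LYP-D3(BJ)/def2-SVP; both members' barriers are counted from the separated molecules; the numbers compared are electronic energies in the gas phase; two barriers that lie 1.0 kcal/mol or less apart count as too close to call. At B3LYP-D3(BJ)/def2-SVP the calculation gives 13.2 kcal/mol for the 3-nitrophenyl member and 14.3 kcal/mol for the 4-fluorophenyl member: the two lie 1.1 kcal/mol apart, and the 3-nitrophenyl member has the lower barrier. The 3-nitrophenyl member comes to a barrier of 19.6 kcal/mol at ωB97M-V/def2-TZVP, the 4-fluorophenyl member to one of 20.3 kcal/mol; with 0.7 kcal/mol between the two, the barriers are too close to call. Between B3LYP-D3(BJ)/def2-SVP and ωB97M-V/def2-TZVP the two barriers move by +6.4 kcal/mol (the 3-nitrophenyl member) and +6.0 kcal/mol (the 4-fluorophenyl member); with its sign, as the 4-fluorophenyl member's barrier less the 3-nitrophenyl member's, the gap reads +1.1 kcal/mol and then +0.7 kcal/mol: a move of 0.4 kcal/mol. For the 510 pairs counted in this class, which 385 reactions make up, the sizes of the moves have these medians: 6.0 kcal/mol for a barrier, 0.3 kcal/mol for a gap; for eight of ten gaps the move is 0.7 kcal/mol or less; counted over the 267 pairs whose gap is called at B3LYP-D3(BJ)/def2-SVP: the same order at ωB97M-V/def2-TZVP in 231, the other order in 1, too close to call in 35; this pair is one of those counted. If a further pair of this class is in question, take the gap at B3LYP-D3(BJ)/def2-SVP as the estimate of the gap at ωB97M-V/def2-TZVP, usually to within 0.7 kcal/mol; a single barrier is another matter: its median move, 6.0 kcal/mol, is at least twice the gap's, 0.3 kcal/mol; these numbers are on the change of level alone, not on how true either level is. The gap of this pair moves by 0.4 kcal/mol, which lies within the 0.7 kcal/mol that covers eight cases of ten; the pair's order, called at B3LYP-D3(BJ)/def2-SVP, comes too close to call at ωB97M-V/def2-TZVP.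

How often such an estimate holds was counted on some computed cases of the class; for further cases it may hold less often.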